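Start with what sits on the reacting atoms. `[CH:4]#[N+:7][CH2-:5]` is a three-atom unit: C4 carries one hydrogen and a triple bond to N7, N7 bears the formal plus charge, and C5 is a methylene end with the formal minus charge. `c1cc([C:9]#[CH:8])ccn1` is a terminal alkyne: C8 carries a hydrogen, and C9 carries the pyridine ring, attached opposite the ring nitrogen.

The two partners give `[CH:4]#[N+:7][CH2-:5].c1cc([C:9]#[CH:8])ccn1>>c1cc([C:9]2=[CH:8][CH:4]=[N:7][CH2:5]2)ccn1`. On the drawing, C4-C8 forms and C5-C9 forms. The product `C1=NCC(c2ccncc2)=C1` holds a five-membered ring with one nitrogen in it. The step drawn here, read from left to right, is a 1,3-dipolar cycloaddition of a nitrile ylide to an alkyne.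

The forecaster judged the dipole to be an unusually energetic species. It reasoned that the pyridine ring would pull density out of the alkyne. The forecaster reasoned that a high-lying filled orbital on the dipole would match a lowered empty orbital on the alkyne. That match should ease the climb. The forecaster expected an exothermic step because two strong sigma bonds would replace two pi bonds. It reasoned that the high energy of the dipole would add to that.

Now for the cost of the step. Energies are given in electronic energy at ωB97M-V/def2-TZVP//B3LYP-D3(BJ)/def2-SVP in the gas phase, unless something else is named, and a barrier is counted from the separated molecules. The calculation gives a barrier of 7.2 kcal/mol in electronic energy above the separated molecules at ωB97M-V/def2-TZVP//B3LYP-D3(BJ)/def2-SVP in the gas phase. The blind forecast of 6.0 kcal/mol for the barrier in electronic energy above the separated molecules at ωB97M-V/def2-TZVP//B3LYP-D3(BJ)/def2-SVP in the gas phase was 1.2 kcal/mol too low, which counts as a hit.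

A chemist planning a reaction will want other kinds of energy beside that one. Counting zero-point energy brings a barrier of 8.1 kcal/mol in electronic energy with zero-point energy above the separated molecules at ωB97M-V/def2-TZVP//B3LYP-D3(BJ)/def2-SVP in the gas phase.

The enthalpy of activation is the heat that the separated molecules must take up at constant pressure to reach the saddle point. For this step that heat appears as a barrier of 7.8 kcal/mol in enthalpy above the separated molecules at ωB97M-V/def2-TZVP//B3LYP-D3(BJ)/def2-SVP in the gas phase.

The free energy picture opens with a barrier of 18.7 kcal/mol in free energy (harmonic, 1 atm) above the separated molecules at ωB97M-V/def2-TZVP//B3LYP-D3(BJ)/def2-SVP in the gas phase. The treatment of the low modes brings a barrier of 19.5 kcal/mol in free energy (low modes after Grimme, 1 atm) above the separated molecules at ωB97M-V/def2-TZVP//B3LYP-D3(BJ)/def2-SVP in the gas phase. The standard state comes next, with a barrier of 16.8 kcal/mol in free energy (harmonic, 1 M) above the separated molecules at ωB97M-V/def2-TZVP//B3LYP-D3(BJ)/def2-SVP in the gas phase and a barrier of 17.6 kcal/mol in free energy (low modes after Grimme, 1 M) above the separated molecules at ωB97M-V/def2-TZVP//B3LYP-D3(BJ)/def2-SVP in the gas phase.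

Now keep the structures and change the method. On the geometries optimised at B3LYP-D3(BJ)/def2-SVP, the saddle point's and those of the minima on both sides, the barrier in electronic energy above the separated molecules in the gas phase comes to 4.1 kcal/mol at B3LYP-D3(BJ)/def2-SVP, 8.4 kcal/mol at B3LYP/6-31G(d), 5.7 kcal/mol at B3LYP-D3(BJ)/def2-TZVP, 4.8 kcal/mol at M06-2X/6-31G(d) and 7.2 kcal/mol at ωB97M-V/def2-TZVP. Taken one by one, in electronic energy in the gas phase, the change from B3LYP-D3(BJ)/def2-SVP to B3LYP/6-31G(d)//B3LYP-D3(BJ)/def2-SVP raises the barrier, counted from the separated molecules, by 4.3 kcal/mol. Likewise, in electronic energy in the gas phase, the change from B3LYP-D3(BJ)/def2-SVP to B3LYP-D3(BJ)/def2-TZVP//B3LYP-D3(BJ)/def2-SVP raises the barrier, counted from the separated molecules, by 1.6 kcal/mol. Finally, in electronic energy in the gas phase, the change from B3LYP-D3(BJ)/def2-SVP to M06-2X/6-31G(d)//B3LYP-D3(BJ)/def2-SVP moves the barrier, counted from the separated molecules, by 0.7 kcal/mol, which counts as about the same.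

That leaves where the step leads. The path ends with a reaction energy of -93.1 kcal/mol in electronic energy between the minima at the two ends of the path at ωB97M-V/def2-TZVP//B3LYP-D3(BJ)/def2-SVP in the gas phase. The same path shows a reaction energy of -90.0 kcal/mol in electronic energy between the minima at the two ends of the path at B3LYP-D3(BJ)/def2-SVP in the gas phase. The two sides have a reaction energy of -96.3 kcal/mol in electronic energy between the separate, relaxed molecules of the two sides at ωB97M-V/def2-TZVP//B3LYP-D3(BJ)/def2-SVP in the gas phase. The blind forecast of -74.0 kcal/mol for the reaction energy in electronic energy between the separate, relaxed molecules of the two sides at ωB97M-V/def2-TZVP//B3LYP-D3(BJ)/def2-SVP in the gas phase was 22.3 kcal/mol too high.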